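`C[Se@@:7](=[O:1])[C@H:4]1CCC[CH2:3]1`

I start with the ring. Five atoms carry the whole event: O1, Se7, C4, C3 and H3. I trace them in the reactant, `C[Se@@:7](=[O:1])[C@H:4]1CCC[CH2:3]1`. O1 is doubly bonded to Se7. Se7 is bonded to C4, a carbon of the cyclopentane ring. C4 is bonded to its ring neighbour C3. C3 carries H3. The only link missing from the circle is the one between H3 and O1.

Now the products. One is `C[Se:7][OH:1]`, where the former H3 is attached to O1 and Se7 keeps its methyl group. The other is `C1C[CH:4]=[CH:3]C1`, cyclopentene, with the double bond between C3 and C4.

So I list the changes. H3-O1 forms. H3-C3 breaks. C4-Se7 breaks. C3-C4 rises to a double bond. Se7-O1 drops to a single bond. That makes five changes, all inside the ring of five atoms. The methyl group on selenium and the three other ring carbons are the same on both sides of the arrow.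

My questions are these. Where on the path does the transition state lie? Does the hydrogen leave carbon as it arrives at oxygen, or does one event wait for the other? How high is the barrier?

I need conventions to walk the path. For the bonds, bond orders are Wiberg bond orders in the IAO basis and charges are IAO charges. For the energies, unless something else is named, an energy here is an electronic energy at B3LYP-D3(BJ)/def2-SVP in the gas phase, and a barrier is counted from the minimum at the reactant end of the path.

I begin at the reactant end. There I look at the gap between H3 and O1, and at the two bonds that have to go. The calculation gives a point there: 3% into the stretch of the path in which the bonds change, the electronic energy at B3LYP-D3(BJ)/def2-SVP in the gas phase stands at 4.3 kcal/mol above the minimum at the reactant end of the path; H3-O1 is 1.94 Å long (bond order 0.06), H3-C3 is 1.11 Å long (0.88), C4-Se7 is 2.19 Å long (0.75).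

Next I go to the top of the profile. The thing to watch is H3, with a carbon on one side and an oxygen on the other. I also keep an eye on selenium and its carbon. By the calculation, 50% into that stretch the energy stands at 16.9 kcal/mol; H3-O1 is 1.31 Å long (bond order 0.39), H3-C3 is 1.31 Å long (0.50), C4-Se7 is 2.51 Å long (0.43).

Where is the transition state, then? By the calculation, the transition state comes at 50% of the stretch of the path in which the bonds change. I take that question as settled and move on.

Now the hydrogen. It has two partners in this ring, C3 and O1. Is the handover a single motion? The calculation finds that along the path H3-C3 and H3-O1 change together.

The height is the remaining question. For the path I have just walked, the calculation gives a 16.9 kcal/mol barrier in electronic energy above the minimum at the reactant end of the path at B3LYP-D3(BJ)/def2-SVP in the gas phase. A second calculation on the same geometries gives a 24.4 kcal/mol barrier in electronic energy above the minimum at the reactant end of the path at ωB97M-V/def2-TZVP//B3LYP-D3(BJ)/def2-SVP in the gas phase.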